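On seeing the two structures, the forecaster thought of the ring that hangs on the alkyne. The step as drawn is `C1CC1[N+:2](=[CH2:7])[O-:6].c1coc([C:8]#[CH:9])n1>>c1coc([C:8]2=[CH:9][O:6][N:2](C3CC3)[CH2:7]2)n1`. The step drawn here, read from left to right, is a 1,3-dipolar cycloaddition of a nitrone to an alkyne. Partner A is `[CH2:7]=[N+:2]([O-:6])C1CC1`, which bears N2, O6 and C7, and partner B is `[CH:9]#[C:8]c1ncco1`, which bears C8 and C9.

Two bonds form, C7-C8 and O6-C9. C7-N2 drops to a single bond, and the triple bond C8-C9 becomes a double bond in the drawn product. The product holds a new ring of five atoms, with a cyclopropyl group on its nitrogen and the oxazolyl ring on one of its carbons.

The forecaster reasoned that the oxazolyl ring would conjugate with the alkyne and pull electron density toward C8. It concluded that C7-C8 should be the shorter of the two forming bonds at the transition state, and that O6-C9 should lag. On the height of the barrier, the forecaster argued that the linear alkyne would have to bend its substituents. It reasoned that this bending should make an alkyne less reactive than an alkene, but that the ring should lower the vacant orbital of the alkyne and help. It guessed a single value for the barrier above the complex of the two partners. For the look of the transition state, the forecaster judged its two guessed lengths to be mid-range, and it concluded that the transition state would be central.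

What has to be checked first? Is there one saddle point between the partners, and does one passage lead across? The optimised structure has a single imaginary frequency of 377i cm-1, and the path runs in one stage.

Next, the distances. How far apart do C7 and C8 stand at the saddle point? The transition state has a C7-C8 distance of 2.24 Å at the transition state, and the forecast of 2.20 Å for C7-C8 turned out 0.04 Å too short, which counts as a hit. And how far apart do O6 and C9 stand there? The same geometry has an O6-C9 distance of 2.06 Å. The forecast of 2.35 Å for O6-C9 turned out 0.29 Å too long. The guess that C7-C8 would be the shorter forming bond does not hold.

A distance means little without its end point. What do these two contacts become in the product? The finished ring has a C7-C8 distance of 1.51 Å at the product end of the path and an O6-C9 distance of 1.34 Å.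

How far has the bonding itself come? That takes a second measure. By bond order is meant the Wiberg bond order in the IAO basis, by charge the IAO charge, at B3LYP-D3(BJ)/def2-SVP. The bond order of C7-C8 at the transition state, 0.30, and that of O6-C9, 0.34, are about the same. Around them stand a bond order of 1.43 for C7-N2 at the transition state, a bond order of 2.41 for C8-C9 and a bond order of 1.22 for N2-O6. Measured against the whole path, C7-C8 has made 30% of its change in bond order, and O6-C9 has made 29% of its change in bond order. On the position of the transition state, the blind forecast that the transition state would be central does not hold: this is an early transition state.

Do the two new bonds move as a pair? Along the path C7-C8 and O6-C9 change together. What does the motion across the saddle point look like? C7-C8 makes up 59% of the stretching of the two forming bonds in the imaginary mode, and O6-C9 makes up 41% of the stretching of the two forming bonds in the imaginary mode.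

Which way has charge moved by this point? Partner A has given up 0.10 e of charge at the transition state, and partner B has taken up 0.10 e of charge at the transition state. Next come the frontier orbitals of the two partners. The gap from the HOMO of partner B to the LUMO of partner A at B3LYP-D3(BJ)/def2-SVP, 6.0 eV, is larger than the gap from the HOMO of partner A to the LUMO of partner B at B3LYP-D3(BJ)/def2-SVP, 4.7 eV.

Now the energies, and these need a stated setting. The setting, unless another is named: electronic energy, ωB97M-V/def2-TZVP//B3LYP-D3(BJ)/def2-SVP, the gas phase, with a barrier measured from the complex of the two partners. How much does the whole step release? Between its two ends the calculation has a reaction energy of -50.5 kcal/mol at ωB97M-V/def2-TZVP//B3LYP-D3(BJ)/def2-SVP in the gas phase, in electronic energy, between the minima at the two ends of the path. What does reaching the saddle point cost each partner, and what pays it back? The 15.5 kcal/mol of electronic energy to distort partner A, the 9.7 kcal/mol of electronic energy to distort partner B and the electronic interaction energy of -18.7 kcal/mol between them add up to the barrier of 6.5 kcal/mol in electronic energy above the separated molecules at B3LYP-D3(BJ)/def2-SVP in the gas phase. The electronic distortion energy of partner B at B3LYP-D3(BJ)/def2-SVP in the gas phase, 9.7 kcal/mol, is smaller than that of partner A, 15.5 kcal/mol.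

One question is left: how high is the climb from the complex of the two partners? The calculation arrives at a 13.6 kcal/mol barrier at ωB97M-V/def2-TZVP//B3LYP-D3(BJ)/def2-SVP in the gas phase, in electronic energy, above the complex of the two partners. The blind forecast of 16.0 kcal/mol for the barrier in electronic energy above the complex of the two partners at ωB97M-V/def2-TZVP//B3LYP-D3(BJ)/def2-SVP in the gas phase turned out 2.4 kcal/mol too high.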